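`C/[CH:7]=[C:6](\N)[NH:8][CH:5](O)[CH3:3]`

Bonds to track: C3-C7 forms and C5-C3 breaks. So the methyl carbon C3 leaves C5 and ends up on C7, in the same step. The whole thing, with labels, is `C/[CH:7]=[C:6](\N)[NH:8][CH:5](O)[CH3:3]>>C[CH:7](/[C:6](N)=[NH+:8]\[CH-:5]O)[CH3:3]`.

Reading the reactant `C/[CH:7]=[C:6](\N)[NH:8][CH:5](O)[CH3:3]`: C5 carries the hydroxyl group, the methyl carbon C3 and the nitrogen N8. N8 is bonded to C6, C6 also holds the amino group, and C6 is doubly bonded to C7, which carries a methyl group of its own.

Reading the product `C[CH:7](/[C:6](N)=[NH+:8]\[CH-:5]O)[CH3:3]`: C7 now has two methyl groups and one hydrogen. C6-C7 drops to a single bond. C6 is drawn doubly bonded to N8, which has a formal positive charge. C5 keeps its hydroxyl group and its hydrogen and is drawn with a formal negative charge. The product is neutral overall, with this pair of opposite formal charges on the neighbouring atoms N8 and C5.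

The saddle point and the minima on both sides of it were optimised at B3LYP-D3(BJ)/def2-SVP in the gas phase. The other two levels are single points on those structures.

Questions for myself. How high is the barrier for moving a methyl group across like this? What does going from the geometry's own level to each of the other two levels do to that number? And what does the charge-separated product cost?

Convention for the energies: unless something else is named, an energy here is an electronic energy at B3LYP-D3(BJ)/def2-SVP in the gas phase, and a barrier is counted from the minimum at the reactant end of the path.

Now the shifts. Set against B3LYP-D3(BJ)/def2-SVP, M06-2X/def2-TZVP//B3LYP-D3(BJ)/def2-SVP raises the barrier, counted from the minimum at the reactant end of the path, by 6.6 kcal/mol, both in electronic energy in the gas phase. For the other level, set against B3LYP-D3(BJ)/def2-SVP, ωB97M-V/def2-TZVP//B3LYP-D3(BJ)/def2-SVP raises the barrier, counted from the minimum at the reactant end of the path, by 7.4 kcal/mol, both in electronic energy in the gas phase.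

Now the barriers themselves: with the saddle point and the minima on both sides kept as optimised at B3LYP-D3(BJ)/def2-SVP, the barrier in electronic energy above the minimum at the reactant end of the path in the gas phase comes to 78.4 kcal/mol at B3LYP-D3(BJ)/def2-SVP, 85.0 kcal/mol at M06-2X/def2-TZVP and 85.8 kcal/mol at ωB97M-V/def2-TZVP.

Reaction energies, level by level. At the geometry's own level the calculation finds a reaction energy of 39.6 kcal/mol in electronic energy between the minima at the two ends of the path at B3LYP-D3(BJ)/def2-SVP in the gas phase. The next level in line has a reaction energy of 45.5 kcal/mol in electronic energy between the minima at the two ends of the path at M06-2X/def2-TZVP//B3LYP-D3(BJ)/def2-SVP in the gas phase. The remaining single point comes out as a reaction energy of 46.7 kcal/mol in electronic energy between the minima at the two ends of the path at ωB97M-V/def2-TZVP//B3LYP-D3(BJ)/def2-SVP in the gas phase.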